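Look at the left side of `Cc1ccc([C:3]2=[CH:7][CH:8]=[CH:9][C@H:6]2[SiH3:4])cc1>>Cc1ccc([C@:3]2([SiH3:4])[CH:7]=[CH:8][CH:9]=[CH:6]2)cc1` and you find a silyl group on C6, with Si4 as its silicon and one hydrogen beside it, and a para-tolyl group on the neighbouring ring atom C3. C7, C8 and C9 carry one hydrogen each and no other group. What else can you read off? The ring has five carbons, and you can count two double bonds in it, one between C3 and C7 and one between C8 and C9. The tolyl group is a benzene ring with a methyl group para to its link to C3.

The step drawn here, read from left to right, is a [1,5]-sigmatropic shift of a silyl group around a cyclopentadiene ring.

Now take it bond by bond, as you would at the board. Which bonds form and which break? Si4-C3 forms: this new bond joins the silicon to the carbon that holds the tolyl group. Si4-C6 breaks in the same step. One bond forms, then, and one breaks, and the silyl group has gone from C6 to its ring neighbour C3.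

What becomes of the double bonds? C3-C7 drops to a single bond, and C8-C9 drops to a single bond. C6-C9 rises to a double bond, and C7-C8 rises to a double bond. Count again on the right side of the arrow: the ring still holds two double bonds, now between C7 and C8 and between C9 and C6.

And what does each of the two reacting carbons bear at the end? C3 now has four single bonds, to Si4, to the tolyl group, to C7 and to C6, and it carries no hydrogen. The silyl and tolyl groups share that one ring carbon. C6 keeps its hydrogen and is left with that as its only group.

Energies are electronic, at B3LYP-D3(BJ)/def2-SVP in the gas phase, counted from the minimum at the reactant end of the path; how far a bond has come means the share made of its change in Wiberg bond order between the path's two ends. 17.0 kcal/mol up to the saddle point, +7.6 kcal/mol from end to end of the path. At the saddle point Si4-C3 measures 2.16 Å (bond order 0.41) and Si4-C6 measures 2.18 Å (bond order 0.41). There the two forming and breaking bonds have come 53% of their way on the mean; in its class, 152 steps computed alike, the median is 51% and eight of ten lie between 49% and 54%: this step lies at the upper edge of that span, within a point of its end. Up to a reaction energy of +1.4 kcal/mol, their median, these steps make up the half with the lower reaction energies, with saddle points at a median of 50%; the other half at 52%: in this class the bonds have come less far at the saddle points of the steps with the lower reaction energies; this step is of the half with the higher reaction energies. Three classes, computed alike and ordered by their median reaction energies, each with that median and, behind it, the median of how far the bonds have come at its saddle points: 78 steps of the kind a Diels-Alder reaction with an alkyne as the dienophile: -54.9 kcal/mol, 29%; 174 steps of the kind a 6 pi electrocyclic ring closure: -22.7 kcal/mol, 40%; this step's own class, 152 steps: +1.4 kcal/mol, 51%. In this step's class the bonds have come within 3 points of the class's median in eight of ten or more of the steps: so much to allow for on a next step of the class; less far the lower that next step's reaction energy.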